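The forecaster could see the structures, the bonds that change, the level and the medium. It could see no number of the calculation. I start from the same drawing: `CC[CH:8]([OH:7])[CH2:6]N.[CH2:3]=[CH2:9]>>CC[CH:8]=[O:7].N[CH2:6][CH2:9][CH3:3]`. Partner A is `CC[CH:8]([OH:7])[CH2:6]N`, which bears H7, C6, O7 and C8, and partner B is `[CH2:3]=[CH2:9]`, which bears C3 and C9. C6 bears the amino group. C8 bears the ethyl group and O7. Two bonds form, C3-H7 and C6-C9. Two bonds break, H7-O7 and C6-C8. C8-O7 rises to a double bond. C9-C3 drops to a single bond. The reacting atoms make a ring of six: H7, O7, C8, C6, C9 and C3.

Now the forecast. The forecaster pictured H7 and C6 handed from the alcohol to the two ends of ethene in one motion. It reasoned that moving a saturated carbon across the ring would be far harder than moving a hydrogen. It thought C6 would have to keep overlap with C8 and C9 at once. It thought the nonpolar ethene would offer no charge stabilisation. The forecaster concluded that the barrier would sit well above that of a hydrogen-transfer ene. It assumed a nearly balanced energy change and synchronous bond reorganisation. It inferred that the transition state should be central. It expected C6-C8 to be stretched and C6-C9 to stay a little longer.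

I turn to the energies. Energies are given in electronic energy at ωB97M-V/def2-TZVP//B3LYP-D3(BJ)/def2-SVP in the gas phase, unless something else is named, and a barrier is counted from the separated molecules. How high is the climb? The barrier in electronic energy above the separated molecules in the gas phase, always with the saddle point and the minima on both sides as optimised at B3LYP-D3(BJ)/def2-SVP, comes to 78.9 kcal/mol at B3LYP-D3(BJ)/def2-SVP, 91.0 kcal/mol at M06-2X/def2-TZVP and 91.7 kcal/mol at ωB97M-V/def2-TZVP. The blind forecast of 63.0 kcal/mol for the barrier in electronic energy above the separated molecules at ωB97M-V/def2-TZVP//B3LYP-D3(BJ)/def2-SVP in the gas phase came out 28.7 kcal/mol too low.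

What does that climb consist of? The 101.2 kcal/mol of electronic energy to distort partner A, the 15.2 kcal/mol of electronic energy to distort partner B and the electronic interaction energy of -37.5 kcal/mol between them add up to the barrier of 78.9 kcal/mol in electronic energy above the separated molecules at B3LYP-D3(BJ)/def2-SVP in the gas phase. I compare the two partners. The electronic distortion energy of partner B at B3LYP-D3(BJ)/def2-SVP in the gas phase, 15.2 kcal/mol, is smaller than that of partner A, 101.2 kcal/mol. The frontier orbitals come next. The gap from the HOMO of partner A to the LUMO of partner B at B3LYP-D3(BJ)/def2-SVP, 6.5 eV, is smaller than the gap from the HOMO of partner B to the LUMO of partner A at B3LYP-D3(BJ)/def2-SVP, 8.7 eV. Across the whole step I have a reaction energy of -10.9 kcal/mol in electronic energy between the separate, relaxed molecules of the two sides at ωB97M-V/def2-TZVP//B3LYP-D3(BJ)/def2-SVP in the gas phase. At this level the step is more downhill than the nearly balanced energy change that the forecaster assumed.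

Now the geometry, bond by bond. For the carbon-carbon bond that breaks I find C6-C8 at 1.54 Å at the reactant end of the path and C6-C8 at 2.18 Å at the transition state. The forecast of 2.10 Å for C6-C8 came out 0.08 Å too short, which counts as a hit.

I go to the carbon-carbon bond that forms. Here I find C6-C9 at 1.53 Å at the product end of the path and C6-C9 at 2.38 Å at the transition state. The forecast of 2.20 Å for C6-C9 came out 0.18 Å too short.

H7 remains. On the oxygen side I have H7-O7 at 0.97 Å at the reactant end of the path and H7-O7 at 1.35 Å at the transition state. On the carbon side I have C3-H7 at 1.27 Å and C3-H7 at 1.10 Å at the product end of the path.

Bond orders are my next tool. By bond order is meant the Wiberg bond order in the IAO basis, by charge the IAO charge, at B3LYP-D3(BJ)/def2-SVP. Among the bonds that form, the bond order of C3-H7 at the transition state, 0.54, is larger than that of C6-C9, 0.35. Among the bonds that break, the bond order of H7-O7 at the transition state, 0.33, is smaller than that of C6-C8, 0.42. The two remaining bonds of the ring show a bond order of 1.41 for C8-O7 at the transition state and a bond order of 1.35 for C9-C3.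

Now I follow the charge. Partner A has given up 0.06 e of charge at the transition state, and partner B has taken up 0.06 e of charge at the transition state. At C3 I read -0.27 e on C3 at the reactant end of the path and -0.42 e on C3 at the transition state. At O7 I read -0.55 e on O7 at the reactant end of the path and -0.46 e on O7 at the transition state.

Next comes the course of the path. Along the path the bonds change in one stage. How far has each bond come? C3-H7 has made 55% of its change in bond order at the transition state, and C6-C9 has made 35% of its change in bond order. On the breaking side, H7-O7 has made 61% of its change in bond order, and C6-C8 has made 57% of its change in bond order. With C6-C9 lagging, the bond changes are less synchronous than the forecaster assumed. On average the four forming and breaking bonds stand at 52% of their change in bond order. The blind forecast that the transition state would be central holds: the transition state is central.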